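In `[CH2:1]=[N+:7]([CH-:6][CH:8]=[C:9](C)[CH3:2])c1cccc(F)c1`, nitrogen N7 bears a formal positive charge, a fluorophenyl ring and a double bond to the methylene carbon C1, and its neighbour C6 bears a formal negative charge. C6 is bonded to C8, which is double-bonded to C9. C9 carries two methyl groups, and one of them, C2, holds the hydrogen H2. The step as drawn is `C[C:9](=[CH:8][CH-:6][N+:7](c1cccc(F)c1)=[CH2:1])[CH3:2]>>C[C:9](/[CH:8]=[CH:6]\[N:7](c1cccc(F)c1)[CH3:1])=[CH2:2]`. Across it, the H2-C2 bond breaks and the H2-C1 bond forms. The drawing also has C2-C9 rising to a double bond and C8-C6 rising to a double bond, while C9-C8 drops to a single bond and N7-C1 drops to a single bond. The step drawn here, read from left to right, is a [1,6] shift of hydrogen from a methyl group, cis to the dipole on the far carbon of the vinyl group, to the methylene end of a vinyl azomethine ylide, giving an N-methyl-1-aminodiene.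

How high is the saddle point between these two structures? And what becomes of that number when the kind of energy, the level or the medium changes? Here the level is ωB97M-V/def2-TZVP//B3LYP-D3(BJ)/def2-SVP in the gas phase, energies are told in electronic energy and a barrier is measured from the reactant at its lowest located minimum, save where something else is named. For the passage of H2 between the two carbons, the calculation finds a barrier of 5.7 kcal/mol at ωB97M-V/def2-TZVP//B3LYP-D3(BJ)/def2-SVP in the gas phase, in electronic energy, above the reactant at its lowest located minimum.

Zero-point energy comes first, and the step then has a barrier of 4.4 kcal/mol at ωB97M-V/def2-TZVP//B3LYP-D3(BJ)/def2-SVP in the gas phase, in electronic energy with zero-point energy, above the reactant at its lowest located minimum. Enthalpy is next, with a barrier of 3.4 kcal/mol at ωB97M-V/def2-TZVP//B3LYP-D3(BJ)/def2-SVP in the gas phase, in enthalpy, above the reactant at its lowest located minimum. Free energy follows, and here the step has a barrier of 6.3 kcal/mol at ωB97M-V/def2-TZVP//B3LYP-D3(BJ)/def2-SVP in the gas phase, in free energy (harmonic, 1 atm), above the reactant at its lowest located minimum. The treatment of low modes after Grimme gives each vibration an entropy between that of a harmonic oscillator and that of a free rotor, the softer the vibration the closer to the rotor, while zero-point energy and enthalpy stay harmonic. With this treatment, the step has a barrier of 5.7 kcal/mol at ωB97M-V/def2-TZVP//B3LYP-D3(BJ)/def2-SVP in the gas phase, in free energy (low modes after Grimme, 1 atm), above the reactant at its lowest located minimum. The standard state comes last. The harmonic treatment then gives a barrier of 6.3 kcal/mol at ωB97M-V/def2-TZVP//B3LYP-D3(BJ)/def2-SVP in the gas phase, in free energy (harmonic, 1 M), above the reactant at its lowest located minimum. The treatment of low modes gives a barrier of 5.7 kcal/mol at ωB97M-V/def2-TZVP//B3LYP-D3(BJ)/def2-SVP in the gas phase, in free energy (low modes after Grimme, 1 M), above the reactant at its lowest located minimum.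

With the saddle point and the minima on both sides kept as optimised at B3LYP-D3(BJ)/def2-SVP, the barrier in electronic energy above the reactant at its lowest located minimum in the gas phase comes to 3.9 kcal/mol at B3LYP-D3(BJ)/def2-SVP, 5.3 kcal/mol at B3LYP/6-31G(d), 6.3 kcal/mol at M06-2X/def2-TZVP and 5.7 kcal/mol at ωB97M-V/def2-TZVP. Counted as a shift, going from B3LYP-D3(BJ)/def2-SVP to B3LYP/6-31G(d)//B3LYP-D3(BJ)/def2-SVP, in electronic energy in the gas phase, raises the barrier, counted from the reactant at its lowest located minimum, by 1.4 kcal/mol. In the same way, going from B3LYP-D3(BJ)/def2-SVP to M06-2X/def2-TZVP//B3LYP-D3(BJ)/def2-SVP, in electronic energy in the gas phase, raises the barrier, counted from the reactant at its lowest located minimum, by 2.4 kcal/mol.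

The medium is the last thing to vary, with two continuum models for each of two solvents. For the first solvent, at B3LYP-D3(BJ)/def2-SVP, in electronic energy, a conductor-like polarizable continuum model of acetonitrile in place of the gas phase moves the barrier, counted from the reactant at its lowest located minimum, by 0.6 kcal/mol: the two values count as about the same. With its second model, at B3LYP-D3(BJ)/def2-SVP, in electronic energy, the SMD (solvation model based on density) continuum model of acetonitrile in place of the gas phase moves the barrier, counted from the reactant at its lowest located minimum, by 0.4 kcal/mol: the two values count as about the same. For the other solvent, at B3LYP-D3(BJ)/def2-SVP, in electronic energy, a conductor-like polarizable continuum model of toluene in place of the gas phase moves the barrier, counted from the reactant at its lowest located minimum, by 0.4 kcal/mol: the two values count as about the same. With its second model, at B3LYP-D3(BJ)/def2-SVP, in electronic energy, the SMD (solvation model based on density) continuum model of toluene in place of the gas phase moves the barrier, counted from the reactant at its lowest located minimum, by 0.0 kcal/mol: the two values count as about the same.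

Where does the step lead? The step has a reaction energy of -31.4 kcal/mol at ωB97M-V/def2-TZVP//B3LYP-D3(BJ)/def2-SVP in the gas phase, in electronic energy, between the minima at the two ends of the path. The path shows a reaction energy of -26.8 kcal/mol at B3LYP-D3(BJ)/def2-SVP in the gas phase, in electronic energy, between the minima at the two ends of the path.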